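`[CH2:1]=[CH:2][CH:7]=[CH2:5].C/[N:9]=[CH:3]/C1CCC1`

Question: what does a nitro group on C5 of the diene do to the barrier of this imine cycloaddition and to its transition state?

The hydrogen member is drawn as `[CH2:1]=[CH:2][CH:7]=[CH2:5].C/[N:9]=[CH:3]/C1CCC1>>C[N:9]1[CH2:5][CH:7]=[CH:2][CH2:1][C@H:3]1C1CCC1`, and the nitro member as `O=[N+]([O-])/[CH:5]=[CH:7]/[CH:2]=[CH2:1].C/[N:9]=[CH:3]/C1CCC1>>C[N:9]1[C@@H:5]([N+](=O)[O-])[CH:7]=[CH:2][CH2:1][C@@H:3]1C1CCC1`. On the imine, N9 carries a methyl group and C3 carries a cyclobutyl group. Both members share this partner. The diene meets it through its two end carbons, C1 and C5. C1 is a methylene end in both members. C5 is a methylene end in the hydrogen member, and in the nitro member it carries the nitro group: the change sits directly on an atom that gains a bond. The new bonds are C1-C3 and C5-N9. C1-C2, C5-C7 and C3-N9 drop to single bonds, and C2-C7 rises to a double bond.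

The forecaster reasoned that a nitro group would drain electron density from the diene and weaken its interaction with the imine. It argued that the polarity would be mismatched: the nucleophilic N9 would be delivered to the carbon bearing the nitro group. It thought that C1 would be made electron-poor and would have to bond to the electrophilic C3. The forecaster concluded that the hydrogen member would have the lower barrier and that the nitro group would open a definite gap between the two.

The setting, unless another is named: electronic energy, ωB97M-V/def2-TZVP//B3LYP-D3(BJ)/def2-SVP, the gas phase, with a barrier measured from the separated molecules. The blind forecast that the hydrogen member would have the lower barrier does not hold: the barrier in electronic energy above the separated molecules at ωB97M-V/def2-TZVP//B3LYP-D3(BJ)/def2-SVP in the gas phase for the nitro member, 21.6 kcal/mol, is lower than that for the hydrogen member, 23.4 kcal/mol. As to the size of the effect, the blind forecast of 4.0 kcal/mol for the gap by which the hydrogen member would lie below the other, both barriers taken in electronic energy above the separated molecules at ωB97M-V/def2-TZVP//B3LYP-D3(BJ)/def2-SVP in the gas phase, came out 5.8 kcal/mol too large. Set side by side, the barrier in electronic energy above the separated molecules at ωB97M-V/def2-TZVP//B3LYP-D3(BJ)/def2-SVP in the gas phase of the nitro member lies 1.8 kcal/mol below that of the hydrogen member.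

Now the transition state of each member. The bond orders are of Wiberg's kind, in the IAO basis, at B3LYP-D3(BJ)/def2-SVP. The nitro group stands on C5. The bond to ask about next is C5-N9. In the optimised structures, C5-N9 at the transition state of the hydrogen member, 1.90 Å, is longer than that bond at the transition state of the nitro member, 1.86 Å. The other new bond is C1-C3, at the unsubstituted end of the diene, where C1-C3 at the transition state of the hydrogen member, 2.50 Å, is longer than that bond at the transition state of the nitro member, 2.45 Å.

Within each member the two new bonds can be compared. At the transition state of the hydrogen member, C5-N9 is further along than C1-C3, and C5-N9 is further along than C1-C3 at the transition state of the nitro member. Across the pair, the two members are about the same in the share of its change in bond order that C1-C3 has made and the share of its change in bond order that C5-N9 has made, all at the transition state. On the position along the path, the transition state is early in both members.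

The step ends in the six-membered ring of the product, and there the reaction energy in electronic energy between the separate, relaxed molecules of the two sides at ωB97M-V/def2-TZVP//B3LYP-D3(BJ)/def2-SVP in the gas phase for the nitro member, -37.1 kcal/mol, is lower than that for the hydrogen member, -32.7 kcal/mol. A second pair of barriers completes the answer: the barrier in electronic energy above the separated molecules at B3LYP-D3(BJ)/def2-SVP in the gas phase for the nitro member, 16.3 kcal/mol, is lower than that for the hydrogen member, 18.0 kcal/mol.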